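`Fc1ccc([N:6]=[N+:3]=[N-:8])cc1.C[C:4]#[C:9]C(F)F`

You have two bonds to make here, N6-C9 and N8-C4, and this is the reaction as drawn: `Fc1ccc([N:6]=[N+:3]=[N-:8])cc1.C[C:4]#[C:9]C(F)F>>C[c:4]1[n:8][n:3][n:6](-c2ccc(F)cc2)[c:9]1C(F)F`. As drawn, from left to right, this step is a 1,3-dipolar cycloaddition of an azide to an alkyne. No bond is drawn as breaking.

Take the partners one at a time. The azide `[N-:8]=[N+:3]=[N:6]c1ccc(F)cc1` is a chain of three nitrogens. N6 carries the fluorine-bearing benzene ring, N3 is the middle atom with the formal plus charge, and N8 is the outer atom with the formal minus charge. The alkyne `C[C:4]#[C:9]C(F)F` has its triple bond between C4 and C9. C4 bears the methyl group, and C9 bears the difluoromethyl group.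

Now read the drawing of the product, `C[c:4]1[n:8][n:3][n:6](-c2ccc(F)cc2)[c:9]1C(F)F`. Count its new ring: three nitrogens and two carbons, five atoms in all. N6 is bonded to C9, N8 is bonded to C4, and N3 stays between N6 and N8. None of the bonds to fluorine changes in the drawing. Two more bonds deserve your attention: N3-N8, drawn double in the azide, and C9-C4, drawn triple in the alkyne.

Now to the path itself. For the energies that are coming, unless something else is named, an energy here is an electronic energy at B3LYP-D3(BJ)/def2-SVP in the gas phase and a barrier is counted from the complex of the two partners. For the bonds, the bond orders are of Wiberg's kind, in the IAO basis and the charges are IAO charges. Start walking: what do N6-C9 and N8-C4 measure at our opening point? Once 2% of the stretch of the path in which the bonds change lies behind, the electronic energy at B3LYP-D3(BJ)/def2-SVP in the gas phase has come to 14.1 kcal/mol above the complex of the two partners; N6-C9 measures 2.47 Å (bond order 0.07), N8-C4 measures 2.51 Å (0.07).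

Where does the transition state lie? The transition state lies at 30% of the stretch of the path in which the bonds change.

How high does it stand? The calculation arrives at a barrier that comes to 20.8 kcal/mol in electronic energy above the complex of the two partners at B3LYP-D3(BJ)/def2-SVP in the gas phase. Beside it stands a barrier that comes to 24.4 kcal/mol in electronic energy above the complex of the two partners at ωB97M-V/def2-TZVP//B3LYP-D3(BJ)/def2-SVP in the gas phase.

How much of their change in bond order have N6-C9 and N8-C4 made at the transition state? At the transition state the two forming bonds stand, on average, at 22% of their change in bond order; under 40% counts as early and over 60% as late, so it is early; the per cent of the stretch measures something else, the place on the way.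

And what do N6-C9 and N8-C4 measure once you walk on past that saddle? Once 98% of the stretch of the path in which the bonds change lies behind, the electronic energy at B3LYP-D3(BJ)/def2-SVP in the gas phase has come to 40.6 kcal/mol below the complex of the two partners; N6-C9 measures 1.46 Å (bond order 1.14), N8-C4 measures 1.38 Å (1.26). The path goes on beyond the point at 98% of that stretch: the energy there is still 21.2 kcal/mol above the minimum at the product end of the path. The calculation finds a reaction energy of -61.8 kcal/mol in electronic energy between the minima at the two ends of the path at B3LYP-D3(BJ)/def2-SVP in the gas phase.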